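The bonds to be made and broken can be read off the reaction as drawn, `[CH3:7][OH:8].CC(C)(Cl)[CH:4]=[O:5]>>[CH2:7]=[O:8].CC(C)(Cl)[CH2:4][OH:5]`. H7 has to move from C7 to C4: H7-C7 breaks and H7-C4 forms. H8 has to move from O8 to O5: O8-H8 breaks and H8-O5 forms. That makes two bonds that form and two that break, all of them bonds to hydrogen. Meanwhile C7-O8 gains double-bond character, and C4-O5 drops to a single bond. C4, the carbonyl carbon, is bonded to a carbon that bears a chlorine and two methyl groups, and that carbon takes part in none of these changes. On the right, C7 and O8 stand in `C=O`, while C4 and O5 stand in `CC(C)(Cl)CO`.

The step drawn here, read from left to right, is an uncatalysed transfer of two hydrogens from an alcohol to a carbonyl group.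

The saddle point and the minima on both sides were optimised at B3LYP-D3(BJ)/def2-SVP, and every other level in this discussion is a single point on those geometries. How high above the separated molecules does the saddle point stand? How far does that number differ from level to level? And what energy separates the two sides of the reaction? The discussion concerns this one saddle point, and it leaves open which level comes closest to the truth.

The setting, unless another is named: electronic energy, B3LYP-D3(BJ)/def2-SVP, the gas phase, with a barrier measured from the separated molecules.

Consider the shifts in the barrier, taking the levels one functional at a time. From B3LYP-D3(BJ)/def2-SVP to M06-2X/6-311+G(d,p)//B3LYP-D3(BJ)/def2-SVP the barrier, counted from the separated molecules, rises by 7.7 kcal/mol; both barriers are in electronic energy in the gas phase. The remaining level is next: from B3LYP-D3(BJ)/def2-SVP to PBE0-D3(BJ)/def2-TZVP//B3LYP-D3(BJ)/def2-SVP the barrier, counted from the separated molecules, rises by 2.0 kcal/mol; both barriers are in electronic energy in the gas phase.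

As for the height of the saddle point itself, on the geometries optimised at B3LYP-D3(BJ)/def2-SVP, the saddle point's and those of the minima on both sides, the barrier in electronic energy above the separated molecules in the gas phase comes to 19.4 kcal/mol at B3LYP-D3(BJ)/def2-SVP, 27.1 kcal/mol at M06-2X/6-311+G(d,p) and 21.4 kcal/mol at PBE0-D3(BJ)/def2-TZVP.

Now the two sides of the reaction, formaldehyde-like `C=O` and the alcohol `CC(C)(Cl)CO` against the starting pair. The calculation arrives first at a reaction energy of 0.6 kcal/mol at B3LYP-D3(BJ)/def2-SVP in the gas phase, in electronic energy, between the separate, relaxed molecules of the two sides. Next comes a reaction energy of 1.1 kcal/mol at M06-2X/6-311+G(d,p)//B3LYP-D3(BJ)/def2-SVP in the gas phase, in electronic energy, between the separate, relaxed molecules of the two sides. The third entry is a reaction energy of 2.1 kcal/mol at PBE0-D3(BJ)/def2-TZVP//B3LYP-D3(BJ)/def2-SVP in the gas phase, in electronic energy, between the separate, relaxed molecules of the two sides.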